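In `C[N:2]=[N+:5]=[N-:8].N#Cc1cccc([C:7]#[CH:6])c1>>C[n:2]1[n:5][n:8][cH:6][c:7]1-c1cccc(C#N)c1` a methyl group sits on N2 of the azide, an aryl ring sits on C7 of the alkyne, and a hydrogen sits on C6.

The step drawn here, read from left to right, is a 1,3-dipolar cycloaddition of an azide to an alkyne.

The left side holds two separate molecules. One is methyl azide, a chain of three nitrogens with the methyl group at one end. As drawn, the central N5 carries a formal positive charge and the outer N8 a formal negative charge. The other molecule is a benzonitrile with an ethynyl group meta to the cyano group, which makes it a terminal alkyne. The right side holds one neutral molecule, built on a five-membered triazole ring of three nitrogens and two carbons, with the methyl group and the cyanophenyl group as its substituents.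

The new bonds are N2-C7 and N8-C6, and these two close the ring. No bond of the drawing is gone. C7-C6 is a triple bond on the left and a ring bond on the right. N2-N5 and N5-N8 are double bonds on the left and ring bonds on the right. The formal charges on N5 and N8 have no counterpart in the product. N2 bonds to the aryl-bearing C7, so the methyl and aryl groups stand on neighbouring ring atoms. The hydrogen-bearing C6 bonds to N8.

Throughout this class two molecules become one; for both reaction energies the reactant side's energy is taken off the product side's: a difference between the separate, relaxed molecules of the two sides; a single level serves throughout, B3LYP-D3(BJ)/def2-SVP in the gas phase, for geometries and harmonic frequencies too; 298.15 K, every species an ideal gas at 1 atm.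

A correction of +18.8 kcal/mol leads from this step's reaction energy of -73.9 kcal/mol in electronic energy to -55.1 kcal/mol in free energy.

Two molecules end as one, so free motion has turned into vibration: the entropy term alone comes to +15.0 kcal/mol; beside the entropy term stands +3.8 kcal/mol of zero-point energy and thermal enthalpy.

Across all classes, over 22,021 computed steps in which two molecules become one (none larger than 28 non-hydrogen atoms), around a median of +18.1 kcal/mol, four in five of the corrections lie from +16.1 kcal/mol to +19.7 kcal/mol; for a step whose class is not counted, that gives: electronic reaction energy plus 18.1 kcal/mol, margin 2.0 kcal/mol. That margin comes from the classes counted, most of them cycloadditions, and does not hold for every class: many steps that join two molecules add only about 15 kcal/mol.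

+18.3 kcal/mol is the median correction of 427 counted steps of this one class; four in five of them lie from +16.9 kcal/mol to +19.8 kcal/mol; this step lies inside that range.

The class's rule gives a further step's reaction energy in free energy as its electronic reaction energy plus 18.3 kcal/mol, give or take 1.5 kcal/mol, as far as that range reaches from the median; neither margin says how accurate a reaction energy is at this level: each measures the spread of the correction.

On this step the coarser rule gives -55.8 kcal/mol against -55.1 kcal/mol computed: 0.7 kcal/mol apart, inside the coarser rule's margin of 2.0 kcal/mol.

The class's rule, worked likewise: -73.9 kcal/mol plus 18.3 kcal/mol gives -55.6 kcal/mol, 0.5 kcal/mol from the computed -55.1 kcal/mol, inside the class's margin of 1.5 kcal/mol; of the two the class's rule lands nearer.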